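Let us start from what stands on the board: `CS(=O)(=O)[C:1]([CH:8]=[CH2:4])=[CH2:5].FC(F)C[CH:9]=[O:3]>>CS(=O)(=O)[C:1]1=[CH:8][CH2:4][C@H:9](CC(F)F)[O:3][CH2:5]1`. On the left we read a chain of four carbons, C5, C1, C8, C4, with a methylsulfonyl group on the internal carbon C1. C5 is the methylene end beside that carbon, and C4 is the methylene end attached to C8. The second molecule is an aldehyde, with C9 double-bonded to O3 and a difluoroethyl group on C9. C4-C9 and C5-O3 form, C4-C8, C1-C5 and C9-O3 drop to single bonds, and C8-C1 rises to a double bond. The product is a six-membered ring holding one oxygen, with the sulfonyl group on its remaining double bond.

As drawn, from left to right, this step is a hetero-Diels-Alder reaction of a diene with a heterodienophile.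

The forecaster reasoned that the carbonyl pi bond was strong and the diene deactivated toward a neutral aldehyde. The reaction would then not be especially easy. The difluoromethyl group should make the aldehyde somewhat more electrophilic through induction, which should help a little. The forecaster expected the ring to lie below the reactants because two pi bonds would become two single bonds. The forecaster reasoned that the strong carbonyl pi bond would keep the gain below that of an all-carbon case.

Now we need a convention. The setting, unless another is named: electronic energy, ωB97M-V/def2-TZVP//B3LYP-D3(BJ)/def2-SVP, the gas phase, with a barrier measured from the separated molecules.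

How high is the saddle point? We start with a barrier that comes to 21.2 kcal/mol above the separated molecules, in electronic energy at ωB97M-V/def2-TZVP//B3LYP-D3(BJ)/def2-SVP in the gas phase. The blind forecast of 27.0 kcal/mol for the barrier in electronic energy above the separated molecules at ωB97M-V/def2-TZVP//B3LYP-D3(BJ)/def2-SVP in the gas phase was 5.8 kcal/mol too high.

Let us walk through the kinds of energy, keeping the separated molecules as our zero. Zero-point energy brings us to a barrier that comes to 23.6 kcal/mol above the separated molecules, in electronic energy with zero-point energy at ωB97M-V/def2-TZVP//B3LYP-D3(BJ)/def2-SVP in the gas phase. Enthalpy gives a barrier that comes to 22.6 kcal/mol above the separated molecules, in enthalpy at ωB97M-V/def2-TZVP//B3LYP-D3(BJ)/def2-SVP in the gas phase. Free energy opens with a barrier that comes to 37.4 kcal/mol above the separated molecules, in free energy (harmonic, 1 atm) at ωB97M-V/def2-TZVP//B3LYP-D3(BJ)/def2-SVP in the gas phase. Changing the standard state yields a barrier that comes to 35.5 kcal/mol above the separated molecules, in free energy (harmonic, 1 M) at ωB97M-V/def2-TZVP//B3LYP-D3(BJ)/def2-SVP in the gas phase.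

Grimme's treatment of low modes places each vibration's entropy between that of a harmonic oscillator and that of a free rotor, closer to the rotor the softer the vibration, and it keeps zero-point energy and enthalpy harmonic. With that treatment we write down a barrier that comes to 38.2 kcal/mol above the separated molecules, in free energy (low modes after Grimme, 1 atm) at ωB97M-V/def2-TZVP//B3LYP-D3(BJ)/def2-SVP in the gas phase. The other standard state gives a barrier that comes to 36.3 kcal/mol above the separated molecules, in free energy (low modes after Grimme, 1 M) at ωB97M-V/def2-TZVP//B3LYP-D3(BJ)/def2-SVP in the gas phase.

Next we move the zero to the complex of the two partners. There we have a barrier that comes to 25.7 kcal/mol above the complex of the two partners, in electronic energy at ωB97M-V/def2-TZVP//B3LYP-D3(BJ)/def2-SVP in the gas phase. Free energy on that zero gives a barrier that comes to 30.3 kcal/mol above the complex of the two partners, in free energy (harmonic, 1 M) at ωB97M-V/def2-TZVP//B3LYP-D3(BJ)/def2-SVP in the gas phase.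

Let us put the same question to the method used for the geometries. Counted from the complex of the two partners the barrier in electronic energy at B3LYP-D3(BJ)/def2-SVP in the gas phase is 7.5 kcal/mol higher than counted from the separated molecules. The depth of the complex is no sharp number here: in a double-zeta basis close partners borrow each other's basis functions, and that lowers both the complex and the transition state by a few kcal/mol against the separated molecules.

Where does the step lead? We arrive at a reaction energy that comes to -32.8 kcal/mol between the separate, relaxed molecules of the two sides, in electronic energy at ωB97M-V/def2-TZVP//B3LYP-D3(BJ)/def2-SVP in the gas phase. The blind forecast of -18.0 kcal/mol for the reaction energy in electronic energy between the separate, relaxed molecules of the two sides at ωB97M-V/def2-TZVP//B3LYP-D3(BJ)/def2-SVP in the gas phase was 14.8 kcal/mol too high. The path gives a reaction energy that comes to -26.8 kcal/mol between the minima at the two ends of the path, in electronic energy at ωB97M-V/def2-TZVP//B3LYP-D3(BJ)/def2-SVP in the gas phase. Our last figure is a reaction energy that comes to -23.6 kcal/mol between the minima at the two ends of the path, in electronic energy at B3LYP-D3(BJ)/def2-SVP in the gas phase.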